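Which groups sit on the reacting atoms of `C[N-:8][N+:4]#[C:1]C(F)(F)F.C[C:7](C)=[CH2:2]>>C[N:8]1[N:4]=[C:1](C(F)(F)F)[C:7](C)(C)[CH2:2]1`? C1 carries a trifluoromethyl group and N8 a methyl group; C7 carries two methyl groups, and C2 is a methylene end with two hydrogens. The step drawn here, read from left to right, is a 1,3-dipolar cycloaddition of a nitrile imine to an alkene.

What is each molecule? On the left, `C[N-:8][N+:4]#[C:1]C(F)(F)F` is an open chain running C1, N4, N8, with a triple bond between C1 and N4, a formal positive charge on N4 and a formal negative charge on N8. Beside it, `[CH2:2]=[C:7](C)C` is isobutene, with its double bond between C7 and C2. On the right, `C[N:8]1[CH2:2][C:7](C)(C)[C:1](C(F)(F)F)=[N:4]1` is one molecule with a ring of five atoms, in the order N8, N4, C1, C7, C2.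

Which bonds are new? There are two: C1-C7 joins one end of the chain to the alkene carbon with the methyl groups, and N8-C2 joins the other end of the chain to the methylene end.

Which bonds are gone? No bond is lost outright, and no atom leaves its partner. C7-C2 drops to a single bond. C1-N4 is drawn as a double bond in the product, and N8 and N4 are neutral as drawn there.

Each reaction energy is taken between the separate, relaxed molecules of the two sides; one set of geometries, optimised at B3LYP-D3(BJ)/def2-SVP, serves both levels; electronic energies in the gas phase are used throughout. The reaction energy of this step is -69.1 kcal/mol at B3LYP-D3(BJ)/def2-SVP, -73.0 kcal/mol at ωB97M-V/def2-TZVP: a shift of -3.9 kcal/mol. Over 323 counted steps of this class, the same change of level shifts the reaction energy by -5.1 kcal/mol in the median, by -6.4 kcal/mol to -2.9 kcal/mol in eight of ten; this step is among those counted and lies inside that span. On a further step of the class, take 5.1 kcal/mol off the value at B3LYP-D3(BJ)/def2-SVP, and the result estimates that step's reaction energy at ωB97M-V/def2-TZVP; 2.2 kcal/mol is the margin (how far that span reaches from its median); the margin tells how well the one level can stand in for the other in this class, not how accurate either is. On this step: -69.1 kcal/mol less 5.1 kcal/mol gives -74.2 kcal/mol; at ωB97M-V/def2-TZVP the calculation gives -73.0 kcal/mol, a gap of 1.2 kcal/mol, inside the margin.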